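`O=[C:2]1[CH2:9]/[C:5](=C\c2ncco2)[O:4]1`

The bonds at issue are C9-C2 and O4-C5 of the reaction `O=[C:2]1[CH2:9]/[C:5](=C\c2ncco2)[O:4]1>>O=[C:2]=[O:4].C(c1ncco1)=[C:5]=[CH2:9]`. As drawn, from left to right, this step is a loss of carbon dioxide from a 4-alkylidene beta-lactone to an allene. The reactant holds a four-membered ring of C2, C9, C5 and O4. C2 is the carbonyl carbon of the lactone: it bears the exocyclic oxygen and is joined to the ring oxygen O4 and to the methylene carbon C9. C9 carries two hydrogens and links C2 to C5. C5 is bonded to O4 and C9, and it has an exocyclic double bond to a methine carbon, which bears an oxazole ring through the carbon lying between the nitrogen and oxygen of that ring. C9-C2 and O4-C5 are opposite edges of the four-membered ring, and both break in the same step. C2-O4 rises to a double bond, and C2 becomes the central carbon of carbon dioxide, double-bonded to each oxygen. C9-C5 rises to a double bond, and C5 now bears two double bonds, one to the methylene end C9 and one to the methine carbon. B3LYP-D3(BJ)/def2-SVP, gas phase, for energies, geometries and harmonic frequencies alike; in this class one molecule passes through the saddle point, and both barriers count from the reactant at its lowest located minimum. Vibrations keep half a quantum each even at absolute zero: the zero-point energy; its change on the way to the saddle point goes into the barrier. With zero-point energy the barrier of this step reads 50.1 kcal/mol, in electronic energy 53.3 kcal/mol: they differ by the correction, -3.2 kcal/mol. 60 steps counted for the class: a median correction of -3.0 kcal/mol, four in five between -3.3 kcal/mol and -2.7 kcal/mol; this step's correction lies inside that range. To estimate a further step of this class, take 3.0 kcal/mol off its electronic barrier and expect to be within 0.3 kcal/mol, as for at least four in five counted steps. On this step the rule predicts 50.3 kcal/mol, the calculation finds 50.1 kcal/mol, 0.2 kcal/mol away, inside the margin.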